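Start with what sits where in `C=[C:1]([CH:9]=[O:2])[NH:7]N>>C=[C:1]1[O:2][C@@H:9]1[NH:7]N`. On the left, C1 carries three groups: a methylene end, the aldehyde group through C9, and the hydrazinyl group through N7. C9 holds O2 as its carbonyl oxygen. On the right, the methylene end is still on C1, but the hydrazinyl group now sits on C9, and O2 bridges C1 and C9 in a ring of three atoms. The carbon skeleton stays in one piece, and the outer nitrogen of the hydrazinyl group stays on N7. So N7-C9 forms, C1-O2 forms and N7-C1 breaks, while C9-O2 drops to a single bond.

The forecaster reasoned that conjugation of the N7 lone pair with the vinyl group and the carbonyl would stabilise the reactant, but was mistaken about the carbonyl, which is only cross-conjugated: the lone pair delocalises into the vinyl group alone. It reasoned that the product would be far less stable, so the step would be strongly uphill. The forecaster expected a late transition state resembling the product. The forecaster expected the barrier to carry the cost of the lost conjugation and of breaking a carbon-nitrogen bond in the same event. The forecaster pictured a path in two stages over a single transition state: N7 would move onto C9, and O2 would then swing onto C1. It expected C1-O2 to form and N7-C1 to break together in that later stage.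

Now for the calculation: what follows is electronic energy at B3LYP-D3(BJ)/def2-SVP in the gas phase wherever nothing else is named, with each barrier counted from the minimum at the reactant end of the path. By bond order is meant the Wiberg bond order in the IAO basis, by charge the IAO charge.

Take N7 and O2 and their distances to C9 and C1: at 1% of the stretch of the path in which the bonds change the electronic energy at B3LYP-D3(BJ)/def2-SVP in the gas phase is 20.5 kcal/mol above the minimum at the reactant end of the path, with N7-C9 at 2.39 Å (bond order 0.05), C1-O2 at 2.35 Å (0.06), N7-C1 at 1.43 Å (1.01).

Where does the transition state lie? The transition state lies at 53% of the stretch of the path in which the bonds change. The climb to it comes out as a barrier of 91.8 kcal/mol in electronic energy above the minimum at the reactant end of the path at ωB97M-V/def2-TZVP//B3LYP-D3(BJ)/def2-SVP in the gas phase. Alongside that stands a barrier of 92.7 kcal/mol in electronic energy above the minimum at the reactant end of the path at B3LYP-D3(BJ)/def2-SVP in the gas phase. The blind forecast of 55.0 kcal/mol for the barrier in electronic energy above the minimum at the reactant end of the path at B3LYP-D3(BJ)/def2-SVP in the gas phase came out 37.7 kcal/mol too low.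

Turning to the transition state, the blind forecast that the transition state would be late does not hold: the three forming and breaking bonds have made 54% of their change in bond order at the transition state, on average: by that measure (under 40% early, over 60% late) it is central; where it lies on the way, in per cent of the stretch, is another measure. What about O2 at that point? At the transition state, C1-O2 is less advanced than N7-C9.

Do C1-O2 and N7-C1 change together or one after the other? The blind forecast that the two bonds would change together along the path does not hold: along the path N7-C1 changes before C1-O2. N7-C1 is half changed at 44% of the stretch of the path in which the bonds change, and C1-O2 is half changed at 63% of that stretch. N7-C9 has its own mark: N7-C9 is half changed at 41% of that stretch. Set N7-C9 beside N7-C1 and the calculation finds that along the path N7-C9 and N7-C1 change together. For the closing oxygen, along the path C1-O2 lags behind N7-C9. As for the shape of the path, the blind forecast that the path would run in two stages does not hold: the path has a single stage.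

The bonds to look at now are C1-O2 and N7-C9: at 99% of the stretch of the path in which the bonds change the electronic energy at B3LYP-D3(BJ)/def2-SVP in the gas phase is 37.1 kcal/mol above the minimum at the reactant end of the path, with N7-C9 at 1.41 Å (bond order 1.07), C1-O2 at 1.36 Å (1.03), N7-C1 at 2.47 Å (0.04).

The point at 99% of that stretch is not the path's end: its energy stands 8.1 kcal/mol above the minimum at the product end of the path. The calculation gives a 29.0 kcal/mol reaction energy in electronic energy between the minima at the two ends of the path at B3LYP-D3(BJ)/def2-SVP in the gas phase.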